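Bonds to change in `CO[C:8]([C+:4](C(C)(C)C)[CH:3]=[CH2:7])=[CH2:5]>>CO[C:8]1=[C:4](C(C)(C)C)[CH+:3][CH2:7][CH2:5]1`: C7-C5 forms, C7-C3 drops to a single bond, and C8-C5 drops to a single bond. The step drawn here, read from left to right, is a 4 pi electrocyclic ring closure of a pentadienyl cation. The reactant is an open chain of five carbons, read in the order C7, C3, C4, C8, C5. Its two ends, C7 and C5, are methylene carbons, and each is drawn with a double bond to its neighbour: C7 to C3, C5 to C8. C4 is the middle atom of the chain and carries the formal positive charge. C4 also bears a tert-butyl group, C3 bears one hydrogen, and C8 bears a methoxy group through its oxygen. The substituents therefore stand on the three inner carbons of the chain, with the tert-butyl group and the methoxy group on neighbouring atoms. Joining C7 to C5 joins the two chain ends, so the chain closes on itself. The product has a five-membered ring of the carbons C8, C4, C3, C7 and C5. C7 and C5 are now neighbouring ring methylene carbons. The one double bond of the ring is drawn between C8 and C4, with the methoxy group on C8 and the tert-butyl group on C4, and the formal positive charge is now on C3, which keeps its hydrogen. The tert-butyl and methoxy groups keep all their own bonds as drawn. On geometries from B3LYP-D3(BJ)/def2-SVP throughout: electronic energies in the gas phase, with barriers from the reactant at its lowest located minimum. This step's barrier reads 3.1 kcal/mol at B3LYP/def2-SVP and 3.0 kcal/mol at B3LYP-D3(BJ)/def2-SVP, a move by -0.1 kcal/mol. Eight of ten of the 188 steps of its class computed alike show a move between -2.4 kcal/mol and -0.2 kcal/mol, with a median of -1.3 kcal/mol: this step lies over the upper end of that span. In eight of ten or more of these steps the class's median, added to the barrier at B3LYP/def2-SVP, gave the barrier at B3LYP-D3(BJ)/def2-SVP to within 1.1 kcal/mol: on a next step of the class computed alike allow for that much. This step's own sum, 1.8 kcal/mol, misses its barrier at B3LYP-D3(BJ)/def2-SVP by 1.2 kcal/mol: more than the allowance; with nothing added the two barriers lie 0.1 kcal/mol apart; this step is one of the 188 steps counted.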